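`Br[C:9]([CH:4]=[CH2:1])=[CH2:5].C[C:6]1=[CH:7]CCC1=O`

Six carbon atoms form the ring in which the bonds change at the saddle point: C1, C4, C9 and C5 from `C=CC(=C)Br`, C6 and C7 from `CC1=CCCC1=O`. The shape of this transition state is exo. The labelled reaction is `Br[C:9]([CH:4]=[CH2:1])=[CH2:5].C[C:6]1=[CH:7]CCC1=O>>C[C@@:6]12C(=O)CC[C@@H:7]1[CH2:1][CH:4]=[C:9](Br)[CH2:5]2`.

What must happen to the bonds? C1-C7 forms and C5-C6 forms, and these two new bonds join the molecules into `C[C@:6]12[CH2:5][C:9](Br)=[CH:4][CH2:1][C@H:7]1CCC2=O`. C1-C4 drops to a single bond, and so do C9-C5 and C7-C6. C4-C9 rises to a double bond, and C9 keeps its bromine. C6 bears the methyl group and stands beside the carbonyl carbon of the five-membered ring.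

How high does the saddle point lie above the two molecules? A convention comes before the energies: the level is B3LYP-D3(BJ)/def2-SVP in the gas phase and the energies are given in electronic energy, unless something else is named; a barrier is counted from the separated molecules. For this step the calculation finds a barrier of 15.7 kcal/mol in electronic energy above the separated molecules at B3LYP-D3(BJ)/def2-SVP in the gas phase. The product side comes with a -39.7 kcal/mol reaction energy in electronic energy between the separate, relaxed molecules of the two sides at B3LYP-D3(BJ)/def2-SVP in the gas phase.

The optimised structures stay as they are from here on. What does the barrier become when the basis set alone is exchanged? The answer is a barrier of 15.3 kcal/mol in electronic energy above the separated molecules at B3LYP-D3(BJ)/6-31G(d)//B3LYP-D3(BJ)/def2-SVP in the gas phase. As to the difference, in electronic energy in the gas phase, the change from B3LYP-D3(BJ)/def2-SVP to B3LYP-D3(BJ)/6-31G(d)//B3LYP-D3(BJ)/def2-SVP moves the barrier, counted from the separated molecules, by 0.4 kcal/mol, which counts as about the same.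

What do the two levels built on the next functional give? For one of them the result is a barrier of 14.1 kcal/mol in electronic energy above the separated molecules at PBE0-D3(BJ)/def2-SVP//B3LYP-D3(BJ)/def2-SVP in the gas phase. As for the shift, in electronic energy in the gas phase, the change from B3LYP-D3(BJ)/def2-SVP to PBE0-D3(BJ)/def2-SVP//B3LYP-D3(BJ)/def2-SVP lowers the barrier, counted from the separated molecules, by 1.5 kcal/mol. The reaction energy here is a -49.6 kcal/mol reaction energy in electronic energy between the separate, relaxed molecules of the two sides at PBE0-D3(BJ)/def2-SVP//B3LYP-D3(BJ)/def2-SVP in the gas phase. In the second of these levels the saddle point has a barrier of 17.2 kcal/mol in electronic energy above the separated molecules at PBE0-D3(BJ)/def2-TZVP//B3LYP-D3(BJ)/def2-SVP in the gas phase. Here in electronic energy in the gas phase, the change from B3LYP-D3(BJ)/def2-SVP to PBE0-D3(BJ)/def2-TZVP//B3LYP-D3(BJ)/def2-SVP raises the barrier, counted from the separated molecules, by 1.5 kcal/mol. The two sides are linked by a -43.0 kcal/mol reaction energy in electronic energy between the separate, relaxed molecules of the two sides at PBE0-D3(BJ)/def2-TZVP//B3LYP-D3(BJ)/def2-SVP in the gas phase.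

Two levels remain. What does each make of the same step? One of them assigns the step a barrier of 21.7 kcal/mol in electronic energy above the separated molecules at M06-2X/def2-TZVP//B3LYP-D3(BJ)/def2-SVP in the gas phase. Set beside the starting value, in electronic energy in the gas phase, the change from B3LYP-D3(BJ)/def2-SVP to M06-2X/def2-TZVP//B3LYP-D3(BJ)/def2-SVP raises the barrier, counted from the separated molecules, by 6.0 kcal/mol. Its companion number is a -38.8 kcal/mol reaction energy in electronic energy between the separate, relaxed molecules of the two sides at M06-2X/def2-TZVP//B3LYP-D3(BJ)/def2-SVP in the gas phase.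

The other one returns a barrier of 22.3 kcal/mol in electronic energy above the separated molecules at ωB97M-V/def2-TZVP//B3LYP-D3(BJ)/def2-SVP in the gas phase. For the product side it has a -41.3 kcal/mol reaction energy in electronic energy between the separate, relaxed molecules of the two sides at ωB97M-V/def2-TZVP//B3LYP-D3(BJ)/def2-SVP in the gas phase. And the shift of its barrier? In electronic energy in the gas phase, the change from B3LYP-D3(BJ)/def2-SVP to ωB97M-V/def2-TZVP//B3LYP-D3(BJ)/def2-SVP raises the barrier, counted from the separated molecules, by 6.7 kcal/mol.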